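How far does a group exchanged one atom away from a reacting carbon reach into the barrier and the transition state of a ring closure? The reaction in question is `Cl/[CH:4]=[CH:8]/[CH:3]=[CH2:9].Fc1cccc(C[CH:1]=[O:6])c1>>Fc1cccc(C[C@@H:1]2[C@@H:4](Cl)[CH:8]=[CH:3][CH2:9][O:6]2)c1`. The diene `[CH2:9]=[CH:3]/[CH:8]=[CH:4]/Cl` is common to both members and carries chlorine on C4, while its other end, C9, is a methylene end. In the 3-fluorophenyl member the aldehyde is `[O:6]=[CH:1]Cc1cccc(F)c1`; in the dimethylcarbamoyl member it is `CN(C)C(=O)C[CH:1]=[O:6]`. Two bonds form: C4-C1 forms between the chlorine-bearing carbon and the carbonyl carbon, and C9-O6 forms at the carbonyl oxygen. C1-O6 drops to a single bond, C8-C3 rises to a double bond, and C4-C8 and C3-C9 each drop to a single bond. In each aldehyde C1 is bonded to a methylene carbon, and the exchanged group is attached to that carbon. The change thus stands one atom removed from C1, an atom that gains a bond. Does an exchange at this position reach the barrier? Unless something else is named, an energy here is an electronic energy at ωB97M-V/def2-TZVP on geometries from B3LYP-D3(BJ)/def2-SVP in the gas phase and a barrier is counted from the separated molecules. For the two members, going from the dimethylcarbamoyl member to the 3-fluorophenyl member raises the barrier in electronic energy above the separated molecules at ωB97M-V/def2-TZVP//B3LYP-D3(BJ)/def2-SVP in the gas phase by 1.4 kcal/mol, from 22.5 kcal/mol to 23.9 kcal/mol.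

Each member's transition state is exo, with the reacting atoms in a ring of six atoms. Bond orders are Wiberg bond orders in the IAO basis, at B3LYP-D3(BJ)/def2-SVP. The inspection starts at C1 with C4-C1, the bond at the atom next to the methylene carbon: how long is it in each member, and how much of its change in bond order has it made? The same two questions then go to C9-O6, at the oxygen end. The two members are about the same in the C4-C1 distance, the C9-O6 distance, the share of its change in bond order that C4-C1 has made and the share of its change in bond order that C9-O6 has made, all at the transition state. As for the place of the saddle point on the path, the transition state is central in both members.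

Where does each member end? The product is a six-membered ring holding O6, with chlorine on C4 and the side chain on C1: `Fc1cccc(C[C@H]2OCC=C[C@@H]2Cl)c1` for the 3-fluorophenyl member and `CN(C)C(=O)C[C@@H]1OCC=C[C@H]1Cl` for the dimethylcarbamoyl member. Between these two products and their starting molecules, the reaction energy in electronic energy between the separate, relaxed molecules of the two sides at ωB97M-V/def2-TZVP//B3LYP-D3(BJ)/def2-SVP in the gas phase for the 3-fluorophenyl member, -30.3 kcal/mol, is lower than that for the dimethylcarbamoyl member, -29.0 kcal/mol. A second pair of barriers stands beside the first: the barrier in electronic energy above the separated molecules at B3LYP-D3(BJ)/def2-SVP in the gas phase for the 3-fluorophenyl member, 16.9 kcal/mol, is higher than that for the dimethylcarbamoyl member, 15.5 kcal/mol.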